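The methoxymethyl member is `COC[N+:5](=[CH2:7])[C-:8](C)[CH:1]=[C:10](C)[CH3:3]>>COC[N:5]([CH3:7])/[C:8](C)=[CH:1]\[C:10](C)=[CH2:3]`, and the 3-pyridyl member is `C[C-:8]([N+:5](c1cccnc1)=[CH2:7])[CH:1]=[C:10](C)[CH3:3]>>C/[C:8]([N:5](c1cccnc1)[CH3:7])=[CH:1]/[C:10](C)=[CH2:3]`.

As drawn, from left to right, either reaction is a [1,6] shift of hydrogen from a methyl group, cis to the dipole on the far carbon of the vinyl group, to the methylene end of a vinyl azomethine ylide, giving an N-methyl-1-aminodiene.

One change separates the two structures: the group on N5 is a methoxymethyl group in the methoxymethyl member and a 3-pyridyl ring in the 3-pyridyl member. The rest of the drawing is shared. Each reactant is neutral overall but carries formal charges. N5 has the plus charge and a double bond to the methylene carbon C7. C8, also bonded to N5, has the minus charge and bears a methyl group. C8 is joined to C1, and C1 has a double bond to C10. C10 bears two methyl groups, and one of them, C3, holds the migrating H3. Keep this straight: in both reactions the H3-C3 bond breaks and the H3-C7 bond forms. As drawn, C3-C10 rises to a double bond, and so does C1-C8. C10-C1 drops to a single bond, and so does N5-C7. The varied group sits on N5, where no bond forms or breaks, next to C7, the atom that takes up H3. Each product is uncharged: N5 bears the new methyl group built on C7, the varied group and a diene chain running through C8, C1, C10 and C3.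

No structure is optimised anew for either level: the geometries are those of B3LYP-D3(BJ)/def2-SVP; the numbers compared are electronic energies in the gas phase; either member's barrier starts from the reactant at its lowest located minimum; gaps of 1.0 kcal/mol or less are left uncalled.

The methoxymethyl member comes to a barrier of 6.0 kcal/mol at B3LYP/def2-SVP, the 3-pyridyl member to one of 4.2 kcal/mol; the gap is 1.8 kcal/mol, and the lower barrier is the 3-pyridyl member's.

The methoxymethyl member's barrier stands at 4.9 kcal/mol and the 3-pyridyl member's at 5.1 kcal/mol at B3LYP-D3(BJ)/def2-SVP; with 0.2 kcal/mol between the two, the barriers are too close to call.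

Set against B3LYP/def2-SVP, B3LYP-D3(BJ)/def2-SVP moves the methoxymethyl member's barrier by -1.1 kcal/mol and the 3-pyridyl member's by +0.9 kcal/mol; the 3-pyridyl member's barrier less the methoxymethyl member's makes a gap of -1.8 kcal/mol before the change and of +0.2 kcal/mol after, a move of 2.0 kcal/mol.

Across 58 counted pairs of 63 reactions in this class, 1.3 kcal/mol is the median size of a barrier's move and 0.3 kcal/mol that of a gap's; eight of ten gaps move by 1.0 kcal/mol or less; where the gap is called at B3LYP/def2-SVP, in 35 pairs, the order holds at B3LYP-D3(BJ)/def2-SVP in 30, turns in none and is too close to call in 5; this pair is one of those counted.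

As for a further pair of this class, carry the gap over from B3LYP/def2-SVP to B3LYP-D3(BJ)/def2-SVP unchanged and allow 1.0 kcal/mol, which covers eight cases of ten; against a gap's 0.3 kcal/mol, a barrier's own median move is 1.3 kcal/mol: twice as much or more; none of these numbers says how accurate either level is.

This pair's gap moves by 2.0 kcal/mol, beyond the allowance of 1.0 kcal/mol; the 3-pyridyl member has the lower barrier at B3LYP/def2-SVP; at B3LYP-D3(BJ)/def2-SVP the two are too close to call.

How often such an estimate holds was counted on some computed cases of the class; for further cases it may hold less often.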